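`C1CC1[N+:7](=[CH2:2])[O-:8].N#CC[N:3]=[CH2:1]`

A cyclopropyl group sits on N7 and a cyanomethyl group on N3, while C1 and C2 are unsubstituted methylene ends: `C1CC1[N+:7](=[CH2:2])[O-:8].N#CC[N:3]=[CH2:1]>>N#CC[N:3]1[O:8][N:7](C2CC2)[CH2:2][CH2:1]1`

The step drawn here, read from left to right, is a 1,3-dipolar cycloaddition of a nitrone to an imine. This way round is one of two ways in which these two partners could add; calculation alone does not settle which way such partners take in an experiment.

What does each molecule bring? The nitrone `[CH2:2]=[N+:7]([O-:8])C1CC1` has C2 double-bonded to N7, which bears the formal positive charge, and O8 on N7 bears the formal negative charge. The imine `[CH2:1]=[N:3]CC#N` has C1 double-bonded to N3.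

Which bonds change? Two bonds form: C2-C1 joins the two methylene ends, and O8-N3 joins the oxygen of the nitrone to the nitrogen of the imine. C2-N7 drops to a single bond, and C1-N3 drops to a single bond.

What is new in the product? The molecule `N#CC[N:3]1[CH2:1][CH2:2][N:7](C2CC2)[O:8]1` holds a five-membered ring of N3, O8, N7, C2 and C1, and it carries no formal charges. N3 now bears C1, O8 and the cyanomethyl group; N7 bears O8, C2 and the cyclopropyl group.

Barriers from the separated molecules, in electronic energy, in the gas phase, on geometries optimised at B3LYP-D3(BJ)/def2-SVP.

8.2 kcal/mol at B3LYP-D3(BJ)/def2-SVP, 15.4 kcal/mol at ωB97M-V/def2-TZVP: this step's barrier moves by +7.2 kcal/mol between the two. For that change the class's median is +3.3 kcal/mol over 65 steps computed alike; eight of ten lie between +2.1 kcal/mol and +4.5 kcal/mol; this step lies over the upper end of that span. For a next step computed alike expect the barrier at ωB97M-V/def2-TZVP within 1.2 kcal/mol of its barrier at B3LYP-D3(BJ)/def2-SVP plus the class's median: of the steps counted, eight of ten or more bear that out. With no median added, this step's two barriers, 8.2 kcal/mol and 15.4 kcal/mol, are 7.2 kcal/mol apart; once the median is added the distance is 3.9 kcal/mol (the sum: 11.5 kcal/mol): outside the allowance. The 65 steps counted do not include this step.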